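What does it take for this ring and this alkyne to give a new ring and dinitrogen, and what does the top of the climb look like?

Begin with what the forecaster could see, and what it could not. It saw the structures, the bonds that change, the level of theory, the medium and what was asked. It saw no number from the calculation, so you and I will walk the same road: structures to begin with, numbers afterwards. Here is the reaction as drawn: `C[c:6]1nc[cH:9][n:7][n:2]1.[CH:3]#[CH:4]>>C[c:6]1nc[cH:9][cH:4][cH:3]1.[N:7]#[N:2]`. Partner A is `C[c:6]1nc[cH:9][n:7][n:2]1`, which bears N2, C6, N7 and C9, and partner B is `[CH:3]#[CH:4]`, which bears C3 and C4.

Take a moment with the drawing, because everything below hangs on its labels. Partner A has a six-membered ring with three nitrogens in it. C6 carries the methyl group and is bonded to N2. N2 is bonded to N7, and N7 is bonded to C9. C3 and C4 are the two carbons of the triple bond in partner B. Now read the labels across the arrow. C6-C3 and C9-C4 form, and C6-N2 and N7-C9 break. N2 and N7 leave the ring as `N#N`. The other product, `C[c:6]1[cH:3][cH:4][cH:9]cn1`, has a six-membered ring with one nitrogen. C6 keeps its methyl group.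

The step drawn here, read from left to right, is a Diels-Alder reaction of a triazine or pyridazine with an alkyne in which dinitrogen leaves in the same kinetic step.

From the saddle point the path followed at this level leads down to the aromatic ring and N2 and passes the bicyclic adduct's geometry without stopping at a minimum.

Now follow the forecaster's thinking. The forecaster reasoned that an electron-poor ring should be a competent diene toward a neutral alkyne. It reasoned that partner B should be a mediocre partner because it has no activating group. The forecaster thought that the weakly donating methyl group on C6 would raise the barrier mildly. From these three points the forecaster inferred a figure for the barrier. The forecaster reasoned that the loss of dinitrogen would lag behind ring closure. It expected C6-N2 and N7-C9 to be stretched modestly from their lengths in partner A. It expected N7-C9 to be slightly shorter than C6-N2 at the transition state. The forecaster concluded that the transition state would be early when set against a product without these bonds.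

Now to the calculation, one item at a time. One convention comes ahead of any energy: unless something else is named, an energy here is an electronic energy at ωB97M-V/def2-TZVP on geometries from B3LYP-D3(BJ)/def2-SVP in the gas phase, and a barrier is counted from the separated molecules. For the climb itself, the calculation arrives at a barrier of 23.8 kcal/mol in electronic energy above the separated molecules at ωB97M-V/def2-TZVP//B3LYP-D3(BJ)/def2-SVP in the gas phase. The blind forecast of 28.0 kcal/mol for the barrier in electronic energy above the separated molecules at ωB97M-V/def2-TZVP//B3LYP-D3(BJ)/def2-SVP in the gas phase lies 4.2 kcal/mol over the calculated value. The whole step carries a -101.3 kcal/mol reaction energy in electronic energy between the separate, relaxed molecules of the two sides at ωB97M-V/def2-TZVP//B3LYP-D3(BJ)/def2-SVP in the gas phase.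

Let us look at the frontier orbitals of the two molecules. Partner A offers the HOMO of partner A at -6.4 eV at B3LYP-D3(BJ)/def2-SVP and the LUMO of partner A at -2.1 eV at B3LYP-D3(BJ)/def2-SVP. Partner B offers the HOMO of partner B at -8.0 eV at B3LYP-D3(BJ)/def2-SVP and the LUMO of partner B at 1.0 eV at B3LYP-D3(BJ)/def2-SVP. Of the two ways to pair them, the gap from the HOMO of partner B to the LUMO of partner A at B3LYP-D3(BJ)/def2-SVP, 5.9 eV, is smaller than the gap from the HOMO of partner A to the LUMO of partner B at B3LYP-D3(BJ)/def2-SVP, 7.4 eV.

A second convention belongs here, ahead of any charge or bond order: the bond orders are of Wiberg's kind, in the IAO basis and the charges are IAO charges, at B3LYP-D3(BJ)/def2-SVP. Turn to the charge on each molecule: partner B has given up 0.04 e of charge at the transition state, and partner A has taken up 0.04 e of charge at the transition state. Atom by atom, the ring has 0.26 e on C6 at the reactant end of the path and then 0.23 e on C6 at the transition state. The alkyne has -0.20 e on C4 at the reactant end of the path and then -0.17 e on C4 at the transition state.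

The path crests at a saddle point with a single imaginary frequency of 537i cm-1. Take the ring bonds one at a time. Partner A has C6-N2 at 1.34 Å at the reactant end of the path, and the path then shows C6-N2 at 1.39 Å at the transition state. The forecast of 1.40 Å for C6-N2 is 0.01 Å longer than the calculated value and counts as a hit. The other ring bond starts from N7-C9 at 1.33 Å at the reactant end of the path and then stands at N7-C9 at 1.38 Å at the transition state. The forecast of 1.39 Å for N7-C9 is 0.01 Å longer than the calculated value and counts as a hit.

The bonds being made have their own numbers. The path closes with C6-C3 at 1.40 Å at the product end of the path and C9-C4 at 1.40 Å. Back at the crest, C9-C4 at the transition state, 2.14 Å, is shorter than C6-C3, 2.18 Å.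

What moves in the imaginary mode? C6-C3 makes up 46% of the stretching of the four forming and breaking bonds in the imaginary mode, and C9-C4 makes up 51% of the stretching of the four forming and breaking bonds in the imaginary mode. C6-N2 makes up 1% of the stretching of the four forming and breaking bonds in the imaginary mode, and N7-C9 makes up 2% of the stretching of the four forming and breaking bonds in the imaginary mode.

Lengths are one view of the crest, and bond orders are the other. The bond order of C6-C3 at the transition state, 0.33, and that of C9-C4, 0.36, are about the same, and the bond order of C6-N2 at the transition state, 1.21, and that of N7-C9, 1.25, are about the same. Beside them stand a bond order of 1.63 for N2-N7 at the transition state and a bond order of 2.53 for C3-C4.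

Next, the sequence of events. Along the path C9-C4 and C6-C3 change together, and along the path N7-C9 and C6-N2 change together. Along the path C6-C3 changes before C6-N2, and along the path N7-C9 lags behind C9-C4. The path runs in two stages through a single transition state, with no minimum between them. The calculation also has a synchronicity of 0.86 at the transition state.

One question remains, how far each bond has come. C6-C3 has made 24% of its change in bond order at the transition state, and C9-C4 has made 25% of its change in bond order. C6-N2 has made 16% of its change in bond order, and N7-C9 has made 16% of its change in bond order. The four forming and breaking bonds have made 20% of their change in bond order on average. And the position of the crest on the path: the blind forecast that the transition state would be early holds: this is an early transition state.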